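A: One bond is made and one is broken in `C[O:4][C:5][CH2:7]c1cccc(Cl)c1>>C[O:4]/[CH:5]=[CH:7]/c1cccc(Cl)c1`: H7-C5 forms and H7-C7 breaks. As drawn, from left to right, this step is a 1,2-shift of hydrogen in a singlet carbene.

B: What do the two carbons carry on each side of the arrow?

A: On the left, C5 has two neighbours, O4 and C7, and bears no hydrogen. O4 carries the methyl group. C7 carries the chlorine-bearing benzene ring and two hydrogens, H7 among them. On the right, the former H7 sits on C5, while C7 keeps one hydrogen and the ring. C7-C5 rises to a double bond.

B: And where do the structures we are about to discuss come from?

A: The saddle point and the minima on both sides were optimised at B3LYP-D3(BJ)/def2-SVP. Every other level here is a single point on those geometries.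

B: Then the questions are open. How high is the barrier for the passage of H7 from C7 to C5? What does the reaction energy come to? How far do these numbers differ from one level to another?

A: Take the level of the optimisation. The level is B3LYP-D3(BJ)/def2-SVP in the gas phase, the energies are given in electronic energy and a barrier is counted from the reactant at its lowest located minimum, unless something else is named. For the passage of H7, the calculation gives a barrier of 18.5 kcal/mol at B3LYP-D3(BJ)/def2-SVP in the gas phase, in electronic energy, above the reactant at its lowest located minimum.

B: And the whole step, from carbene to product?

A: The step comes with a -55.5 kcal/mol reaction energy at B3LYP-D3(BJ)/def2-SVP in the gas phase, in electronic energy, between the reactant and the product, each at its lowest located minimum.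

B: Now the single points. What does the next level give on those structures?

A: For the passage of H7, this single point yields a barrier of 19.5 kcal/mol at M06-2X/6-311+G(d,p)//B3LYP-D3(BJ)/def2-SVP in the gas phase, in electronic energy, above the reactant at its lowest located minimum. For the whole step it yields a -52.3 kcal/mol reaction energy at M06-2X/6-311+G(d,p)//B3LYP-D3(BJ)/def2-SVP in the gas phase, in electronic energy, between the reactant and the product, each at its lowest located minimum.

B: And the remaining level?

A: There the calculation arrives at a barrier of 20.0 kcal/mol at ωB97X-D/def2-TZVP//B3LYP-D3(BJ)/def2-SVP in the gas phase, in electronic energy, above the reactant at its lowest located minimum. The whole step carries a -52.1 kcal/mol reaction energy at ωB97X-D/def2-TZVP//B3LYP-D3(BJ)/def2-SVP in the gas phase, in electronic energy, between the reactant and the product, each at its lowest located minimum.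

B: What is the shift in the barrier at that last level, against the level of the optimisation?

A: Set against B3LYP-D3(BJ)/def2-SVP, ωB97X-D/def2-TZVP//B3LYP-D3(BJ)/def2-SVP raises the barrier, counted from the reactant at its lowest located minimum, by 1.5 kcal/mol; both barriers are in electronic energy in the gas phase.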